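Three groups sit on or next to the reacting atoms. In `C[N-:9][N+:4]#[C:3]C(F)(F)F` a trifluoromethyl group is attached to C3 and a methyl group to N9; in `N#CC[N:1]=[CH2:2]` a cyanomethyl group is attached to N1, and C2 is a methylene end. The reaction as drawn is `C[N-:9][N+:4]#[C:3]C(F)(F)F.N#CC[N:1]=[CH2:2]>>C[N:9]1[N:4]=[C:3](C(F)(F)F)[N:1](CC#N)[CH2:2]1`. As drawn, from left to right, this step is a 1,3-dipolar cycloaddition of a nitrile imine to an imine. The nitrile imine is neutral overall but carries separated formal charges: N9 bears the negative charge and N4 the positive one. Its reacting atoms form a chain of three, N9, N4 and C3, with a triple bond drawn between N4 and C3. The imine contributes a two-atom unit, a double bond drawn between N1 and C2. On the product side stands one molecule, `C[N:9]1[CH2:2][N:1](CC#N)[C:3](C(F)(F)F)=[N:4]1`, with a ring of five atoms, joined in the order N9, N4, C3, N1, C2. Two bonds are new there. C3-N1 forms between the carbon end of the chain and the imine nitrogen, and N9-C2 forms between the nitrogen end of the chain and the methylene carbon. N1-C2 drops to a single bond. C3-N4, triple as drawn in the nitrile imine, is a double bond in the product. Both formal charges are gone from N9 and N4. A reaction energy here is the product side's energy less the reactant side's, taken between the separate, relaxed molecules of the two sides; geometries, harmonic frequencies and energies are all computed at B3LYP-D3(BJ)/def2-SVP in the gas phase; throughout this class two molecules become one; each species counts as an ideal gas at 1 atm, 298.15 K. The electronic reaction energy of this step, -64.4 kcal/mol, becomes -43.9 kcal/mol in free energy: the correction amounts to +20.5 kcal/mol. Two molecules end as one, so free motion has turned into vibration: the entropy term alone comes to +16.8 kcal/mol; zero-point energy and thermal enthalpy make up the other +3.7 kcal/mol of the correction. Over 22,021 computed steps of every class in which two molecules become one (up to 28 non-hydrogen atoms), the middle one of the corrections is +18.1 kcal/mol; four in five stay between +16.1 kcal/mol and +19.7 kcal/mol; for a step whose class is not counted, that gives: electronic reaction energy plus 18.1 kcal/mol, margin 2.0 kcal/mol. That margin comes from the classes counted, most of them cycloadditions, and does not hold for every class: many steps that join two molecules add only about 15 kcal/mol. In this class by itself 49 steps are counted: a median correction of +19.2 kcal/mol, with four in five from +18.1 kcal/mol to +20.5 kcal/mol; this step's own correction lies at the upper end of that range. On a further step of the class the estimate of the reaction energy in free energy is its electronic reaction energy plus 19.2 kcal/mol, give or take 1.3 kcal/mol, that range's farthest reach from its median; the margins told here describe the correction's spread, not the reaction energy's accuracy. For this step the coarser estimate is -46.3 kcal/mol, the computed value -43.9 kcal/mol: 2.4 kcal/mol away, outside the coarser rule's margin of 2.0 kcal/mol. The class's rule, worked likewise: -64.4 kcal/mol plus 19.2 kcal/mol gives -45.2 kcal/mol, 1.3 kcal/mol from the computed -43.9 kcal/mol, inside the class's margin of 1.3 kcal/mol; here the class's rule comes nearer.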